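What can be read off the drawings? Two molecules meet: a furan, `N#C[c:5]1[cH:9][cH:1]o[cH:3]1` in the cyano member and `CO[c:5]1[cH:9][cH:1]o[cH:3]1` in the methoxy member, and the aldehyde `[O:4]=[CH:8]C1CC1`, with a cyclopropyl ring on its carbonyl carbon C8. The furan carbons C1 and C3 both stand beside the ring oxygen. The new bonds are C1-C8 and C3-O4, and the reacting atoms form a ring of six atoms in an endo transition state. The only difference is the group on C5. C5 itself forms no new bond, but it is joined directly to C3, and it reaches C1 through C9.

What should such a group do? From these structures the forecaster reasoned that the furan would donate electron density into the carbonyl. It reasoned that the barrier would drop as the furan grew richer in electrons, and that it would rise as the furan grew poorer. The methoxy lone pair should push density across the diene, while the cyano group should drain density out of the ring. The forecaster concluded that the difference would rest on the group at C5 alone. The forecaster expected the methoxy member to have the lower barrier, and it expected a gap of the size typical of swapping a strong donor for a strong acceptor.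

Now the barriers. What follows is electronic energy at ωB97M-V/def2-TZVP on geometries from B3LYP-D3(BJ)/def2-SVP in the gas phase wherever nothing else is named, with each barrier counted from the separated molecules. In the calculation, the barrier in electronic energy above the separated molecules at ωB97M-V/def2-TZVP//B3LYP-D3(BJ)/def2-SVP in the gas phase of the cyano member lies 1.2 kcal/mol above that of the methoxy member. The blind forecast that the methoxy member would have the lower barrier holds: the barrier in electronic energy above the separated molecules at ωB97M-V/def2-TZVP//B3LYP-D3(BJ)/def2-SVP in the gas phase for the cyano member, 29.0 kcal/mol, is higher than that for the methoxy member, 27.8 kcal/mol. On the size of the gap, the blind forecast of 3.0 kcal/mol for the gap by which the methoxy member would lie below the other, both barriers taken in electronic energy above the separated molecules at ωB97M-V/def2-TZVP//B3LYP-D3(BJ)/def2-SVP in the gas phase, came out 1.8 kcal/mol too large, which counts as a hit.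

A sceptic will want to see the transition states themselves. One convention is needed for that: bond orders are Wiberg bond orders in the IAO basis and charges are IAO charges, at B3LYP-D3(BJ)/def2-SVP. The group stands beside C3. How long, then, is C3-O4 in each member? From the optimised geometries, C3-O4 at the transition state of the cyano member, 1.88 Å, is shorter than that bond at the transition state of the methoxy member, 2.01 Å. And what of C1-C8, the other new bond? Here C1-C8 at the transition state of the cyano member, 1.95 Å, is longer than that bond at the transition state of the methoxy member, 1.86 Å. Within the methoxy member, C1-C8 is further along than C3-O4 at the transition state of the methoxy member. Where on the path do these structures stand? The transition state is central in both members.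

What charge do the two atoms of C3-O4 carry? The computed values are plain: the charge on C3 at the transition state of the methoxy member, 0.13 e, is more negative than that at the transition state of the cyano member, 0.21 e, and the charge on O4 at the transition state of the methoxy member, -0.49 e, is more negative than that at the transition state of the cyano member, -0.45 e. At the carbons of the other new bond, the two members are about the same in the charge on C1 and the charge on C8, all at the transition state.

Where does the step end? The calculation has an answer for both products: the reaction energy in electronic energy between the separate, relaxed molecules of the two sides at ωB97M-V/def2-TZVP//B3LYP-D3(BJ)/def2-SVP in the gas phase for the methoxy member, -0.9 kcal/mol, is lower than that for the cyano member, 4.8 kcal/mol.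

And the C3-O4 distance at the transition state, set beside the barrier?

In this pair the lower barrier in electronic energy above the separated molecules at ωB97M-V/def2-TZVP//B3LYP-D3(BJ)/def2-SVP in the gas phase goes with the longer C3-O4 distance at the transition state.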